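Two bonds have to change in `O=[S@:5](C1CCCC1)[O:7][CH2:4][CH:9]=[CH2:6]>>O=[S@@:5](C1CCCC1)([CH2:6][CH:9]=[CH2:4])=[O:7]`: C6-S5 forms and C4-O7 breaks. As drawn, from left to right, this step is a [2,3] rearrangement of an allyl sulfinate to an allyl sulfone.

I read the left side. S5 carries an oxo oxygen, a cyclopentyl ring and O7. O7 carries a chain of three carbons: C4, then C9, then C6. The chain's double bond stands between C9 and C6. So C6, the terminal carbon, is the atom that ends up on S5.

Now the right side. S5 holds two oxo oxygens, O7 among them, along with the cyclopentyl ring and C6. O7-S5 rises to a double bond. C6-C9 drops to a single bond. C9-C4 gains double-bond character. C4 ends as the terminal carbon of the chain, with O7 gone from it. C9 stays in the middle on both sides. The cyclopentyl ring stays on S5. In the calculation, the reacting atoms form a ring of five atoms at the transition state: S5, O7, C4, C9 and C6.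

That is what the drawing gives me. The rest belongs to the calculation. I fix my terms. The bond orders are of Wiberg's kind, in the IAO basis. Also, energies are given in electronic energy at B3LYP-D3(BJ)/def2-SVP in the gas phase, unless something else is named, and a barrier is counted from the minimum at the reactant end of the path.

I want three things now: where the top of the climb lies, how high it is, and in what order the bonds change.

Where does the transition state lie? The transition state lies at 36% of the stretch of the path in which the bonds change. How high does it stand? The climb comes out as a barrier of 34.5 kcal/mol in electronic energy above the minimum at the reactant end of the path at B3LYP-D3(BJ)/def2-SVP in the gas phase. Beside it stands a barrier of 35.7 kcal/mol in electronic energy above the minimum at the reactant end of the path at ωB97M-V/def2-TZVP//B3LYP-D3(BJ)/def2-SVP in the gas phase.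

How far have C6-S5 and C4-O7 changed at that saddle point? The two forming and breaking bonds have made 45% of their change in bond order at the transition state, on average: by that measure (under 40% early, over 60% late) it is central; where it lies on the way, in per cent of the stretch, is another measure. Which of the two has come further there? At the transition state, C4-O7 is further along than C6-S5. Over the whole path, do they change together or one after the other? Along the path C4-O7 changes before C6-S5. Where is each of them half changed? C4-O7 is half changed at 30% of the stretch of the path in which the bonds change, and C6-S5 is half changed at 56% of that stretch. Along the path the bonds change in one stage.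

I go on beyond the saddle point, and I watch S5 and C6, then C4 and O7. 51% into the stretch of the path in which the bonds change, the electronic energy at B3LYP-D3(BJ)/def2-SVP in the gas phase stands at 32.3 kcal/mol above the minimum at the reactant end of the path; C6-S5 is 2.43 Å long (bond order 0.34), C4-O7 is 2.25 Å long (0.20). C6 and S5 stay in view, with O7 and C4 beside them. 98% into that stretch the energy stands at 13.8 kcal/mol; C6-S5 is 1.96 Å long (bond order 0.67), C4-O7 is 2.66 Å long (0.03). The point at 98% of that stretch is not the path's end: its energy stands 10.3 kcal/mol above the minimum at the product end of the path. The step as a whole carries a reaction energy in electronic energy between the minima at the two ends of the path at B3LYP-D3(BJ)/def2-SVP in the gas phase that comes to 3.5 kcal/mol. Oxidised sulfur needs a larger basis than def2-SVP. With the geometries unchanged, a better level, ωB97M-V/def2-TZVP, gives this step a reaction energy of -11.3 kcal/mol. In electronic energy the step is therefore downhill, not uphill.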